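In `[CH3:1][OH:5].C/[N:8]=[CH:9]/CC1OCCO1>>[CH2:1]=[O:5].C[NH:8][CH2:9]CC1OCCO1`, two bonds have to be made, H1-C9 and H5-N8, and two have to be broken, H1-C1 and O5-H5. As drawn, from left to right, this step is an uncatalysed transfer of two hydrogens from an alcohol to an imine. The alcohol is methanol, `[CH3:1][OH:5]`: one carbon, C1, carrying three hydrogens, and one oxygen, O5, carrying the hydroxyl hydrogen H5. Of the three hydrogens on C1, the one that moves is called H1; the other two remain on C1 on both sides of the arrow. The imine is `C/[N:8]=[CH:9]/CC1OCCO1`. Its double bond joins N8 to C9. N8 carries a methyl group. C9 carries one hydrogen of its own and a methylene group, and that methylene is joined to a five-membered ring of three carbons and two oxygens. The ring carbon bound to the methylene lies between the two ring oxygens, and the other two ring carbons are methylene groups. Every bond of this ring stands unchanged on both sides of the arrow. The two hydrogens leave neighbouring atoms of methanol, C1 and O5, and arrive on neighbouring atoms of the imine, C9 and N8. H1 is bonded to carbon on both sides of the arrow, and H5 passes from oxygen to nitrogen. C1-O5 rises to a double bond, and C9-N8 drops to a single bond. One product is formaldehyde, `[CH2:1]=[O:5]`. In the other, `C[NH:8][CH2:9]CC1OCCO1`, N8 is now an amine nitrogen bearing the former H5, and C9 is a methylene group bearing the former H1. Both reactants and both products are drawn neutral. In this class two molecules meet at the saddle point; level, geometries and harmonic frequencies: B3LYP-D3(BJ)/def2-SVP, gas phase; both barriers count from the separated molecules. Added here is the change in zero-point energy, the energy that a molecule's vibrations keep even at absolute zero. A correction of -1.3 kcal/mol leads from 18.8 kcal/mol in electronic energy to 17.5 kcal/mol with zero-point energy. 76 reactions of the class are counted: their median correction is -1.3 kcal/mol, and four of five run from -2.0 kcal/mol to -0.7 kcal/mol. A margin of 0.7 kcal/mol around the electronic barrier less 1.3 kcal/mol took in at least four in five of these reactions: keep it for a further reaction. For this reaction the median correction gives 17.5 kcal/mol, the computed barrier 17.5 kcal/mol: a gap of 0.0 kcal/mol, inside the margin. With the geometries unchanged, a better level, ωB97M-V/def2-TZVP, gives this step an electronic barrier of 29.3 kcal/mol.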